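In `O=[C:3]=[C:7](F)F.COC(=O)C[C:2]#[CH:8]>>COC(=O)C[C:2]1=[CH:8][C:3](=O)[C:7]1(F)F` two bonds have to be made, C7-C2 and C3-C8. Two more change in the drawing: C7-C3 drops to a single bond, and C8-C2, a triple bond in the alkyne, drops to a double bond. Nothing comes off either partner, and every atom of both reappears in the product.

Take the ketene `O=[C:3]=[C:7](F)F`: C3 carries the oxygen and C7 carries both fluorines. In the alkyne `[CH:8]#[C:2]CC(=O)OC`, C8 is the end carbon with its one hydrogen, and C2 carries the methylene that leads on to the ester group. That side chain stays as drawn throughout. C7 has to find C2, the carbon with the side chain, and C3 has to find C8. The ring atoms then run C2, C8, C3, C7 and back to C2. The product `COC(=O)CC1=CC(=O)C1(F)F` holds a four-membered carbon ring with a ketone oxygen and two fluorines on neighbouring ring carbons, and the ester side chain hangs from the ring double bond.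

As drawn, from left to right, this step is a [2+2] cycloaddition of a ketene with an alkyne to a cyclobutenone.

A chemist holding this drawing wants to know how that ring gets built. Two things stay open: where the transition state lies, and how the two new bonds share out the work. For the bonds, charges are IAO charges and bond orders are Wiberg bond orders in the IAO basis. For the climb, energies are given in electronic energy at B3LYP-D3(BJ)/def2-SVP in the gas phase and a barrier is counted from the complex of the two partners, unless something else is named.

Where does the transition state lie? The transition state is reached at 18% of the stretch of the path in which the bonds change. Judged by how far the bond changes have come at the transition state, 22% on average (under 40% early, over 60% late), the transition state is early; the per cent of the stretch says where it lies on the way, which is another measure. Look at the distances C3-C8 and C7-C2 there. 18% of the way along the stretch of the path in which the bonds change, the electronic energy at B3LYP-D3(BJ)/def2-SVP in the gas phase lies 9.4 kcal/mol above the complex of the two partners; C7-C2 measures 2.79 Å (bond order 0.08), C3-C8 measures 1.94 Å (0.36). For the climb, the calculation gives a barrier that comes to 9.4 kcal/mol in electronic energy above the complex of the two partners at B3LYP-D3(BJ)/def2-SVP in the gas phase. Beside it stands a barrier that comes to 12.1 kcal/mol in electronic energy above the complex of the two partners at ωB97M-V/def2-TZVP//B3LYP-D3(BJ)/def2-SVP in the gas phase.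

Which of the two new bonds has come further at that saddle point? At the transition state, C3-C8 is further along than C7-C2. And do C7-C2 and C3-C8 change together or one after the other? Along the path C3-C8 changes before C7-C2. Where along the path does each bond reach the midpoint of its change? C3-C8 has made half of its change by 24% of the stretch of the path in which the bonds change, and C7-C2 has made half of its change by 65% of that stretch. The path runs in two stages through a single transition state, with no minimum between them.

Now look at C7 and C2, and at C3 and C8, the two pairs that make the new bonds. 49% of the way along the stretch of the path in which the bonds change, the electronic energy at B3LYP-D3(BJ)/def2-SVP in the gas phase lies 3.8 kcal/mol above the complex of the two partners; C7-C2 measures 2.50 Å (bond order 0.31), C3-C8 measures 1.56 Å (0.80). From the point at 49% of that stretch the energy has 71.1 kcal/mol yet to fall to the minimum at the product end of the path. The step as a whole comes to a reaction energy of -67.3 kcal/mol in electronic energy between the minima at the two ends of the path at B3LYP-D3(BJ)/def2-SVP in the gas phase.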